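Two groups sit on the reacting atoms of `COC(=O)[C:7](/[CH:2]=[CH:1]/c1ccc(Br)cc1)=[N+:9]=[N-:3]>>COC(=O)[C:7]1=[CH:2][C@@H:1](c2ccc(Br)cc2)[N:3]=[N:9]1`: the ester group on C7 and the bromophenyl group on C1. C7 also carries the diazo unit, with N9 bonded to it and N3 at the terminus. C2 stands between C7 and C1, and C1 and C2 each bear one hydrogen. Which bonds have to change to reach the drawn product? C1-N3 forms and closes a five-membered ring of C7, C2, C1, N3 and N9. C1-C2 drops to a single bond, and C2-C7 rises to a double bond. The ester group stays on C7, and the bromophenyl group stays on C1, which now also holds its hydrogen as a ring carbon.

As drawn, from left to right, this step is a 1,5-electrocyclisation of a vinyldiazo compound to a 3H-pyrazole.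

The saddle point and the minima on both sides were optimised at B3LYP-D3(BJ)/def2-SVP, and each further level named below is a single point on those geometries. How high is the barrier at the geometry's own level, what is the reaction energy there, and how far do these numbers differ from level to level? For the energies that open the account, unless something else is named, an energy here is an electronic energy at B3LYP-D3(BJ)/def2-SVP in the gas phase, and a barrier is counted from the minimum at the reactant end of the path. The calculation finds a 27.7 kcal/mol barrier in electronic energy above the minimum at the reactant end of the path at B3LYP-D3(BJ)/def2-SVP in the gas phase. Beside it stands an 8.0 kcal/mol reaction energy in electronic energy between the minima at the two ends of the path at B3LYP-D3(BJ)/def2-SVP in the gas phase.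

The first single point keeps the basis set of the geometry's own level and gives a 28.6 kcal/mol barrier in electronic energy above the minimum at the reactant end of the path at B3LYP/def2-SVP//B3LYP-D3(BJ)/def2-SVP in the gas phase. With it comes a 9.1 kcal/mol reaction energy in electronic energy between the minima at the two ends of the path at B3LYP/def2-SVP//B3LYP-D3(BJ)/def2-SVP in the gas phase. Going from B3LYP-D3(BJ)/def2-SVP to B3LYP/def2-SVP//B3LYP-D3(BJ)/def2-SVP, in electronic energy in the gas phase, moves the barrier, counted from the minimum at the reactant end of the path, by 0.9 kcal/mol, which counts as about the same.

What happens when the basis set alone is changed? The step then carries a 27.1 kcal/mol barrier in electronic energy above the minimum at the reactant end of the path at B3LYP-D3(BJ)/def2-TZVP//B3LYP-D3(BJ)/def2-SVP in the gas phase. The same single point yields a 7.3 kcal/mol reaction energy in electronic energy between the minima at the two ends of the path at B3LYP-D3(BJ)/def2-TZVP//B3LYP-D3(BJ)/def2-SVP in the gas phase. Going from B3LYP-D3(BJ)/def2-SVP to B3LYP-D3(BJ)/def2-TZVP//B3LYP-D3(BJ)/def2-SVP, in electronic energy in the gas phase, moves the barrier, counted from the minimum at the reactant end of the path, by 0.7 kcal/mol, which counts as about the same.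

Another functional enters on the basis set of the geometry's own level, with a 27.9 kcal/mol barrier in electronic energy above the minimum at the reactant end of the path at PBE0-D3(BJ)/def2-SVP//B3LYP-D3(BJ)/def2-SVP in the gas phase. Its partner is a 3.8 kcal/mol reaction energy in electronic energy between the minima at the two ends of the path at PBE0-D3(BJ)/def2-SVP//B3LYP-D3(BJ)/def2-SVP in the gas phase. Going from B3LYP-D3(BJ)/def2-SVP to PBE0-D3(BJ)/def2-SVP//B3LYP-D3(BJ)/def2-SVP, in electronic energy in the gas phase, moves the barrier, counted from the minimum at the reactant end of the path, by 0.1 kcal/mol, which counts as about the same.

That functional also appears with the second basis set, and the result is a 26.6 kcal/mol barrier in electronic energy above the minimum at the reactant end of the path at PBE0-D3(BJ)/def2-TZVP//B3LYP-D3(BJ)/def2-SVP in the gas phase. Alongside stands a 2.1 kcal/mol reaction energy in electronic energy between the minima at the two ends of the path at PBE0-D3(BJ)/def2-TZVP//B3LYP-D3(BJ)/def2-SVP in the gas phase. Going from B3LYP-D3(BJ)/def2-SVP to PBE0-D3(BJ)/def2-TZVP//B3LYP-D3(BJ)/def2-SVP, in electronic energy in the gas phase, lowers the barrier, counted from the minimum at the reactant end of the path, by 1.1 kcal/mol.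

One level remains, and the question for it is the same: how far from the geometry's own level does it lie? The calculation arrives at a 31.3 kcal/mol barrier in electronic energy above the minimum at the reactant end of the path at M06-2X/def2-TZVP//B3LYP-D3(BJ)/def2-SVP in the gas phase. The two ends of the path are separated by a 3.0 kcal/mol reaction energy in electronic energy between the minima at the two ends of the path at M06-2X/def2-TZVP//B3LYP-D3(BJ)/def2-SVP in the gas phase. Going from B3LYP-D3(BJ)/def2-SVP to M06-2X/def2-TZVP//B3LYP-D3(BJ)/def2-SVP, in electronic energy in the gas phase, raises the barrier, counted from the minimum at the reactant end of the path, by 3.5 kcal/mol. Outside that comparison, ωB97M-V/def2-TZVP, which benchmarks usually find more accurate, gives this step a reaction energy of -2.2 kcal/mol on the same geometries. Whether the step is uphill or downhill therefore depends on the level.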